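Start with the drawing and with nothing else: `C/[N:3]=[C:6](\C)[CH-:9][N+:5]#[C:1]C1OCCO1>>C[n:3]1[c:6](C)[cH:9][n:5][c:1]1C1OCCO1`. Read along the open chain from one end. N3 carries a methyl group and is joined by a double bond to C6. C6 carries a second methyl group and is joined to C9, which bears one hydrogen and the formal negative charge. C9 is joined to N5, which bears the formal positive charge. A triple bond links N5 to C1, and C1 carries a five-membered ring that holds two oxygen atoms. On the right, those same five chain atoms form a new five-membered ring, with the methyl groups still on N3 and C6 and the oxygen ring still on C1.

The step drawn here, read from left to right, is a ring closure of a C-imidoyl nitrile ylide to an imidazole.

One bond forms as drawn, C1-N3, and none breaks. The triple bond C1-N5, the double bond C6-N3 and the link C9-C6 all end up inside the new ring. What has to be known, then? How close are N3 and C1 at the transition state, and how much bond is there between them? What has become of the three chain bonds by that point? Do the two closing atoms change in charge? Where on the path does the saddle point lie, how high is it, and where does the step end?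

By bond order is meant the Wiberg bond order in the IAO basis, by charge the IAO charge, at B3LYP-D3(BJ)/def2-SVP.

The optimised saddle structure has a C1-N3 distance of 2.69 Å at the transition state, set against a C1-N3 distance of 1.38 Å at the product end of the path. The new link carries a C1-N3 bond order of 0.15 at the transition state, and C1-N3 stands at 7% of its change in bond order.

And the three chain bonds at that same point? The calculation has a C1-N5 bond order of 2.03, a C6-N3 bond order of 1.75 and a C9-C6 bond order of 1.11.

What charge do the closing atoms carry at each of the two points? For C1, the structures show a charge of -0.05 e on C1 at the reactant end of the path beside a charge of -0.01 e on C1 at the transition state. For N3, the pair is a charge of -0.32 e on N3 at the reactant end of the path and a charge of -0.31 e on N3 at the transition state.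

Where does this structure stand on the path between the open chain and the ring? The saddle point is early.

Only now is it time for energies. Unless something else is named, an energy here is an electronic energy at M06-2X/def2-TZVP on geometries from B3LYP-D3(BJ)/def2-SVP in the gas phase, and a barrier is counted from the minimum at the reactant end of the path.

How high is the climb to the saddle point? The calculation puts it at a 2.8 kcal/mol barrier in electronic energy above the minimum at the reactant end of the path at M06-2X/def2-TZVP//B3LYP-D3(BJ)/def2-SVP in the gas phase.

And where does the step end? For the closed ring, the result is a -67.0 kcal/mol reaction energy in electronic energy between the minima at the two ends of the path at M06-2X/def2-TZVP//B3LYP-D3(BJ)/def2-SVP in the gas phase.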